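The first molecule carries its negative formal charge on a methylene end, and the second has a hydrogen on a carbonyl carbon that also bears an amino group: `[H]/[N:8]=[NH+:3]\[CH2-:2].N[CH:5]=O>>N[C:5](=O)[CH2:2][NH:3][NH2:8]`. In this step a carbon-carbon bond forms, a hydrogen-nitrogen bond forms, a carbon-hydrogen bond breaks and a nitrogen-nitrogen double bond becomes a single bond; the steps of its class, steps that start from two molecules, taken from a public data set and computed anew, all share this pattern of bonds between the same elements. For the class it counts which bonds change and which of them share an atom, nothing else in the molecules; no member has more than 9 non-hydrogen atoms. The first molecule is an open chain of three heavy atoms. Its end carbon C2 bears two hydrogens and the negative formal charge. The central N3 bears one hydrogen and the positive formal charge, and it is joined to C2 by a single bond and to N8 by a double bond. The terminal N8 bears one hydrogen. The second molecule is formamide, in which C5 bears H5, a doubly bonded oxygen and the amino group. Two bonds form and one breaks: C2-C5 forms, N8-H5 forms and C5-H5 breaks. H5 passes from C5 to N8. In the same step N3-N8 drops to a single bond. At the saddle point the reacting atoms C2, N3, N8, H5 and C5 form a ring of five atoms. In the product, C5 bears C2 in place of H5, N8 is an amino end with two hydrogens, and C2 and N3 are neutral. The geometries come from B3LYP-D3(BJ)/def2-SVP; the barriers, electronic energies in the gas phase, count from the separated molecules. This step's barrier is 23.2 kcal/mol at B3LYP-D3(BJ)/def2-SVP and 26.3 kcal/mol at ωB97M-V/def2-TZVP: it moves by +3.1 kcal/mol. The 44 steps of its class computed alike show +2.3 kcal/mol in the median for that change, eight of ten between +0.8 kcal/mol and +4.4 kcal/mol: this step lies inside that span. What carries over to a next step computed alike is the barrier at B3LYP-D3(BJ)/def2-SVP plus the class's median, with an allowance of 2.1 kcal/mol, as an estimate of the barrier at ωB97M-V/def2-TZVP: in the class itself that held for eight of ten or more of the steps. Left as it stands, this step's 23.2 kcal/mol at B3LYP-D3(BJ)/def2-SVP lies 3.1 kcal/mol from its barrier at ωB97M-V/def2-TZVP; the sum with the median, 25.5 kcal/mol, is 0.8 kcal/mol off, within the allowance. The 44 steps counted include this step.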